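The dipole `O=C1CC[N+:1](=[CH2:6])[N-:5]1` is drawn as a five-membered ring. N1 carries the positive formal charge and a methylene group, C6, joined to it by a double bond. N5 carries the negative formal charge and stands next to the carbonyl group of the ring. In the alkene `C[C:8](CO)=[CH2:7]`, C8 bears a methyl group and a hydroxymethyl group, while C7 is an unsubstituted methylene end. In the names of the paths, C8 is the substituted carbon.

The new bonds go to C6 and N5 of the dipole and to C7 and C8 of the alkene, and two pairings are open. In one, C6-C8 and N5-C7 form, with the substituted carbon at carbon: `O=C1CC[N+:1](=[CH2:6])[N-:5]1.C[C:8](CO)=[CH2:7]>>C[C@@:8]1(CO)[CH2:6][N:1]2CCC(=O)[N:5]2[CH2:7]1`. In the other, C6-C7 and N5-C8 form, with the substituted carbon at nitrogen: `O=C1CC[N+:1](=[CH2:6])[N-:5]1.C[C:8](CO)=[CH2:7]>>C[C@:8]1(CO)[N:5]2C(=O)CC[N:1]2[CH2:6][CH2:7]1`. In both pairings, C6-N1 drops to a single bond and C8-C7 drops to a single bond. Each pairing has an exo and an endo transition state, the names referring to the methyl group on C8, and that makes four paths. At carbon, the exo path gives `C[C@@:8]1(CO)[CH2:6][N:1]2CCC(=O)[N:5]2[CH2:7]1` and the endo path gives `C[C@:8]1(CO)[CH2:6][N:1]2CCC(=O)[N:5]2[CH2:7]1`, drawn with opposite configuration at C8. At nitrogen, the exo path gives `C[C@@]1(CO)CCN2CCC(=O)N21` and the endo path gives `C[C@]1(CO)CCN2CCC(=O)N21`, again drawn with opposite configuration. In each pairing the drawn products are mirror images, and the hand shown is arbitrary: each path, exo or endo, gives both enantiomers. How far have the two new bonds come at each transition state? How high is each barrier? What goes along with the differences between the barriers?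

For the bonds and atoms, the bond orders are of Wiberg's kind, in the IAO basis and the charges are IAO charges, at B3LYP-D3(BJ)/def2-SVP. Start with the pairing that joins C6 to C8. There C6-C8 has covered 42% of the way to its product bond order at the transition state of the exo substituted carbon at carbon path, and N5-C7 has covered 35% of the way to its product bond order. The endo counterpart has the same two bonds in play: C6-C8 has covered 42% of the way to its product bond order at the transition state of the endo substituted carbon at carbon path, and N5-C7 has covered 33% of the way to its product bond order. Now the pairing that joins C6 to C7, where C6-C7 has covered 42% of the way to its product bond order at the transition state of the exo substituted carbon at nitrogen path, and N5-C8 has covered 21% of the way to its product bond order. Its endo counterpart shows the same two bonds: C6-C7 has covered 41% of the way to its product bond order at the transition state of the endo substituted carbon at nitrogen path, and N5-C8 has covered 22% of the way to its product bond order. Within each of these two paths, at the transition state of the exo substituted carbon at nitrogen path, N5-C8 is less advanced than C6-C7, and at the transition state of the endo substituted carbon at nitrogen path, N5-C8 is less advanced than C6-C7. As for the place of the saddle point on the path, the transition state is early in all four paths.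

Now the energies: unless the sentence names something else, read every energy as electronic energy at ωB97M-V/def2-TZVP on geometries from B3LYP-D3(BJ)/def2-SVP in the gas phase and every barrier as measured from the separated molecules. In the calculation, in rising order of the barrier in electronic energy above the separated molecules at ωB97M-V/def2-TZVP//B3LYP-D3(BJ)/def2-SVP in the gas phase: the endo substituted carbon at nitrogen path, 3.7 kcal/mol; the exo substituted carbon at nitrogen path, 5.0 kcal/mol; the exo substituted carbon at carbon path, 12.5 kcal/mol, and the endo substituted carbon at carbon path, 13.3 kcal/mol, about the same. The four barriers span a range of 9.6 kcal/mol between the lowest and the highest value of the barrier in electronic energy above the separated molecules at ωB97M-V/def2-TZVP//B3LYP-D3(BJ)/def2-SVP in the gas phase in the series. Between the two shapes at nitrogen, the endo substituted carbon at nitrogen path is favoured over the exo substituted carbon at nitrogen path, of the paths computed. The gap between them is this: the barrier in electronic energy above the separated molecules at ωB97M-V/def2-TZVP//B3LYP-D3(BJ)/def2-SVP in the gas phase of the endo substituted carbon at nitrogen path lies 1.3 kcal/mol below that of the exo substituted carbon at nitrogen path. Across the two pairings, the barrier in electronic energy above the separated molecules at ωB97M-V/def2-TZVP//B3LYP-D3(BJ)/def2-SVP in the gas phase of the endo substituted carbon at nitrogen path lies 8.8 kcal/mol below that of the exo substituted carbon at carbon path. Beside the remaining path, the barrier in electronic energy above the separated molecules at ωB97M-V/def2-TZVP//B3LYP-D3(BJ)/def2-SVP in the gas phase of the endo substituted carbon at nitrogen path lies 9.6 kcal/mol below that of the endo substituted carbon at carbon path.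

Which charges do the four transition states carry on the reacting atoms? C8 has -0.04 e on C8 at the transition state of the exo substituted carbon at carbon path and -0.04 e on C8 at the transition state of the endo substituted carbon at carbon path. In the pairing at nitrogen, C8 has 0.09 e on C8 at the transition state of the exo substituted carbon at nitrogen path and 0.07 e on C8 at the transition state of the endo substituted carbon at nitrogen path. C7 has -0.24 e on C7 at the transition state of the exo substituted carbon at carbon path and -0.25 e on C7 at the transition state of the endo substituted carbon at carbon path. In the pairing at nitrogen, C7 has -0.33 e on C7 at the transition state of the exo substituted carbon at nitrogen path and -0.33 e on C7 at the transition state of the endo substituted carbon at nitrogen path. C6 has -0.17 e on C6 at the transition state of the exo substituted carbon at carbon path and -0.17 e on C6 at the transition state of the endo substituted carbon at carbon path. In the pairing at nitrogen, C6 has -0.14 e on C6 at the transition state of the exo substituted carbon at nitrogen path and -0.15 e on C6 at the transition state of the endo substituted carbon at nitrogen path. N5 takes up a new bond on all four paths and carries the negative formal charge in the drawing. For this atom, in rising order of the charge on N5 at the transition state: the exo substituted carbon at nitrogen path, -0.34 e, and the endo substituted carbon at nitrogen path, -0.33 e, about the same; the endo substituted carbon at carbon path, -0.28 e, and the exo substituted carbon at carbon path, -0.28 e, about the same. Does the charge on N5 at the transition state go along with the barrier? Among the four paths, in every pair that differs in both, the lower barrier in electronic energy above the separated molecules at ωB97M-V/def2-TZVP//B3LYP-D3(BJ)/def2-SVP in the gas phase goes with the more negative charge on N5 at the transition state; in one further pair the barrier differs though that charge does not. Now the products of the two pairings. For these four products, in rising order of the reaction energy in electronic energy between the separate, relaxed molecules of the two sides at ωB97M-V/def2-TZVP//B3LYP-D3(BJ)/def2-SVP in the gas phase: the endo substituted carbon at nitrogen path, -51.7 kcal/mol, and the exo substituted carbon at nitrogen path, -51.7 kcal/mol, about the same; the endo substituted carbon at carbon path, -48.5 kcal/mol, and the exo substituted carbon at carbon path, -48.5 kcal/mol, about the same. Does the reaction energy go along with the barrier? Among the four paths, in every pair that differs in both, the lower barrier in electronic energy above the separated molecules at ωB97M-V/def2-TZVP//B3LYP-D3(BJ)/def2-SVP in the gas phase goes with the lower reaction energy between the separate, relaxed molecules of the two sides; in one further pair the barrier differs though the reaction energy does not.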